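How close can somebody come to the barrier and the transition state of this step with nothing but the drawn structures to go on?

Let us begin with what the forecaster could see, and what not. It had the structures at both ends, the bonds that change, the level, the medium and what was asked, and it had no number of the calculation at all. You can stand in the same place. Take the step as drawn: `FC(F)(F)/[C:3]([CH:6]=[CH2:9])=[CH:7]\CCC/[CH:5]=[CH:2]/Cl>>FC(F)(F)[C:3]1=[CH:6][CH2:9][C@H:2](Cl)[C@H:5]2CCC[C@@H:7]12`. The step drawn here, read from left to right, is an intramolecular Diels-Alder reaction.

Now read the drawing slowly. In the reactant, C9 and C6 share a double bond, C6 is joined to C3, and C3 shares a double bond with C7. The trifluoromethyl group stands on C3. From C7 a tether of three methylene groups runs to C5, and C5 shares a double bond with C2, which carries the chlorine. Two bonds form, C9-C2 and C7-C5. In the drawing C6-C3 rises to a double bond, while C9-C6, C3-C7 and C2-C5 each drop to a single bond. The product as drawn has a six-membered ring fused to a five-membered ring, and the trifluoromethyl group stands on the double bond of the six-membered ring.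

What would somebody make of that? The forecaster judged the electronic pairing of the two partners to be poor. It reasoned that the trifluoromethyl group would drain electrons from the chain C9, C6, C3, C7. It thought the chlorine on C2 would neither donate nor withdraw strongly. The forecaster expected the tether to help by holding the partners near one another, but it thought a three-carbon link would need some effort to reach the proper geometry. The forecaster concluded that the barrier would stand above that of a plain unactivated pair.

For the two new bonds it pictured different lengths. The forecaster reasoned that C7-C5 would be shorter and more developed because the tether would constrain it. It expected C9-C2 to stay longer because chlorine might stabilise partial charge or radical character at C2. The forecaster judged that both bonds would still be far from their final lengths yet clearly engaged, and that the transition state would be central.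

Now to the calculation, and first to the energy. The level is ωB97X-D/def2-SVP//B3LYP-D3(BJ)/def2-SVP in the gas phase, the energies are given in electronic energy and a barrier is counted from the reactant at its lowest located minimum, unless something else is named. Keeping the structures of the saddle point and of the minima on both sides as B3LYP-D3(BJ)/def2-SVP gave them, the barrier in electronic energy above the reactant at its lowest located minimum in the gas phase is 22.3 kcal/mol at B3LYP-D3(BJ)/def2-SVP, 26.1 kcal/mol at M06-2X/def2-TZVP, 20.0 kcal/mol at PBE0-D3(BJ)/def2-SVP, 27.8 kcal/mol at ωB97X-D/6-311+G(d,p) and 26.6 kcal/mol at ωB97X-D/def2-SVP. The blind forecast of 30.0 kcal/mol for the barrier in electronic energy above the reactant at its lowest located minimum at ωB97X-D/def2-SVP//B3LYP-D3(BJ)/def2-SVP in the gas phase proved 3.4 kcal/mol too high. Next, the surroundings: going from the gas phase to the SMD (solvation model based on density) continuum model of acetonitrile at B3LYP-D3(BJ)/def2-SVP, in electronic energy, moves the barrier, counted from the reactant at its lowest located minimum, by 0.0 kcal/mol: the two values count as about the same. With a second medium, going from the gas phase to the SMD (solvation model based on density) continuum model of toluene at B3LYP-D3(BJ)/def2-SVP, in electronic energy, moves the barrier, counted from the reactant at its lowest located minimum, by 0.1 kcal/mol: the two values count as about the same. The step as a whole carries a -49.6 kcal/mol reaction energy between the reactant and the product, each at its lowest located minimum, in electronic energy at ωB97X-D/def2-SVP//B3LYP-D3(BJ)/def2-SVP in the gas phase.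

Now look at the structure at the top of the climb, which has a single imaginary frequency of 497i cm-1. On the chlorine side the optimised structure has a C9-C2 distance of 2.27 Å at the transition state. The forecast of 2.35 Å for C9-C2 proved 0.08 Å too long, which counts as a hit. On the tether side the computed geometry has a C7-C5 distance of 2.26 Å. The forecast of 2.15 Å for C7-C5 proved 0.11 Å too short, which counts as a hit. For scale, the finished bonds stand at a C9-C2 distance of 1.53 Å at the product end of the path and a C7-C5 distance of 1.56 Å.

By bond order is meant the Wiberg bond order in the IAO basis, by charge the IAO charge, at B3LYP-D3(BJ)/def2-SVP. With that in hand, ask how far the bonds have come. The two new bonds carry a C9-C2 bond order of 0.34 at the transition state and a C7-C5 bond order of 0.33. Along the old chain the saddle point shows a C9-C6 bond order of 1.53, a C6-C3 bond order of 1.33 and a C3-C7 bond order of 1.45. At the chlorine end stands a C2-C5 bond order of 1.51. On average the two forming bonds stand at 34% of their change in bond order. As for the look of the saddle point, the blind forecast that the transition state would be central does not hold: the transition state is early.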